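`[CH:5]#[N+:3][CH2-:1].N#CC[CH:7]=[CH2:2]>>N#CC[C@@H:7]1[CH2:1][N:3]=[CH:5][CH2:2]1`

`[CH:5]#[N+:3][CH2-:1].CC(=O)N(C)[CH:7]=[CH2:2]>>CC(=O)N(C)[C@@H:7]1[CH2:1][N:3]=[CH:5][CH2:2]1`

Each of the two reactions drawn here, read from left to right, is a 1,3-dipolar cycloaddition of a nitrile ylide to an alkene.

Single change between the two structures: the group on C7 of the alkene. In the cyanomethyl member that group is a methylene carrying a cyano group; in the acetyl(methyl)amino member it is a nitrogen bearing a methyl and an acetyl group. The ylide is the same molecule in both: C5, a carbon with one hydrogen, is triple-bonded to N3, which has a formal positive charge, and N3 is bonded to C1, a methylene carbon with a formal negative charge. In the alkene, C2 is a terminal methylene, double-bonded to C7, which has one hydrogen plus the changed group. Two bonds form in both reactions: C5-C2 and C1-C7. No bond is drawn as breaking. C2-C7 drops to a single bond, and the triple bond of the ylide appears as a double bond in the product. That puts the changed group right on an atom that gains a bond. Each product holds a five-membered ring of four carbons and one nitrogen, with the carbon-nitrogen double bond inside it. C7 is drawn as a stereocentre in each.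

Every barrier below is an electronic energy in the gas phase; at 1.0 kcal/mol or less a gap counts as too close to call; no structure is optimised anew for either level: the geometries are those of B3LYP-D3(BJ)/def2-SVP; the two barriers have the same kind of zero: the separated molecules. At B3LYP-D3(BJ)/def2-SVP one finds a barrier of 3.2 kcal/mol for the cyanomethyl member and of 7.7 kcal/mol for the acetyl(methyl)amino member; the gap is 4.5 kcal/mol, and the lower barrier is the cyanomethyl member's. For the cyanomethyl member the barrier at B3LYP-D3(BJ)/def2-TZVP is 4.8 kcal/mol, for the acetyl(methyl)amino member it is 9.4 kcal/mol; the gap is 4.6 kcal/mol, and the lower barrier is the cyanomethyl member's. The change from B3LYP-D3(BJ)/def2-SVP to B3LYP-D3(BJ)/def2-TZVP moves the cyanomethyl member's barrier by +1.6 kcal/mol and the acetyl(methyl)amino member's by +1.7 kcal/mol: the gap (the acetyl(methyl)amino member's barrier less the cyanomethyl member's) goes from +4.5 kcal/mol to +4.6 kcal/mol and so moves by 0.1 kcal/mol. With 84 pairs of 96 reactions of this class counted, 1.8 kcal/mol is the median size of a barrier's move and 0.2 kcal/mol that of a gap's; eight of ten gaps move by 0.6 kcal/mol or less; taken over the 57 pairs whose gap is called at B3LYP-D3(BJ)/def2-SVP: the same order at B3LYP-D3(BJ)/def2-TZVP in 55, the other order in none, too close to call in 2; the class's count takes in this pair too. For a further pair of this class, the gap at B3LYP-D3(BJ)/def2-TZVP is usually found within 0.6 kcal/mol of the gap at B3LYP-D3(BJ)/def2-SVP; a single barrier is another matter: its median move, 1.8 kcal/mol, is at least twice the gap's, 0.2 kcal/mol; what is counted is what the change of level does to a pair's gap, not the error of either level. This pair's own move of the gap, 0.1 kcal/mol, lies within the 0.6 kcal/mol that covers eight cases of ten; the order of the two holds, with the cyanomethyl member the lower at B3LYP-D3(BJ)/def2-SVP as at B3LYP-D3(BJ)/def2-TZVP.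

How often such an estimate holds was counted on some computed cases of the class; for further cases it may hold less often.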